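`C/[C:3](N)=[C:4](\O)[CH:5]=[O:9]`

A methyl group and an amino group sit on C3, a hydroxyl group sits on C4, and next to C4 stands the aldehyde group, C5 with its hydrogen and O9, in the reaction `C/[C:3](N)=[C:4](\O)[CH:5]=[O:9]>>C[C@@:3]1(N)[O:9][CH:5]=[C:4]1O`. A carbon-oxygen bond forms, a carbon-carbon single bond becomes a double bond, a carbon-carbon double bond becomes a single bond and a carbon-oxygen double bond becomes a single bond: this pattern the step shares with the other members of its class, steps that start from one molecule, all from a public data set, all recomputed alike. The class takes in which changing bonds share an atom and leaves out all else in a structure; in size the members go up to 9 non-hydrogen atoms. The reactant is an open-chain molecule with one carbon-carbon double bond, between C3 and C4, and one carbon-oxygen double bond, between C5 and O9; the single bond C4-C5 joins the two. The aldehyde oxygen O9 is linked to C3 through C5 and C4. In the step, the new bond C3-O9 forms between these two ends of the chain. C3-C4 drops to a single bond, C4-C5 rises to a double bond, and C5-O9 drops to a single bond. The product holds a four-membered ring of C3, C4, C5 and O9, with a carbon-carbon double bond in the ring between C4 and C5. C3 now bears the methyl group, the amino group and the ring oxygen O9, and it is drawn as a stereocentre. C4 bears the hydroxyl group, C5 bears its hydrogen, and O9 links C3 and C5 by two single bonds. Gas phase, electronic energies, barriers from the minimum at the reactant end of the path; the geometries come from B3LYP-D3(BJ)/def2-SVP. At B3LYP/def2-SVP this step's barrier is 49.2 kcal/mol, at B3LYP-D3(BJ)/def2-SVP 49.0 kcal/mol: a move by -0.2 kcal/mol. That move has a median of +0.3 kcal/mol in its class (123 steps computed alike) and runs from -0.2 kcal/mol to +0.7 kcal/mol in eight of ten: this step lies at the lower edge of that span. In the median the class hardly moves, by +0.3 kcal/mol: what matters is the allowance; take the barrier at B3LYP/def2-SVP of a next step computed alike and add the median of its class; the barrier at B3LYP-D3(BJ)/def2-SVP should lie within 0.5 kcal/mol of that: eight of ten or more of the counted steps lay inside. With nothing added this step's barriers at B3LYP/def2-SVP and at B3LYP-D3(BJ)/def2-SVP lie 0.2 kcal/mol apart; the sum with the median, 49.5 kcal/mol, is 0.5 kcal/mol off, within the allowance; on this step the median added makes the miss larger, not smaller. This step belongs to the 123 steps counted.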